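Which bonds does the step below change, and where does the step stand within its class? In the alkyne `CC(C)[C:7]#[CH:2]`, an isopropyl group sits on C7 and a hydrogen on C2, the terminal carbon. In the sulfenic acid `C[S:4][OH:3]`, S4 bears a methyl group and O3, and O3 bears H3. The product is `CC(C)/[CH:7]=[CH:2]/[S@@:4](C)=[O:3]`. As drawn, from left to right, this step is a syn addition of a sulfenic acid to an alkyne over five centres, giving the vinyl sulfoxide. Two bonds are new on the product side: C7-H3 and C2-S4. The bond O3-H3 is gone, and H3 passes from O3 to C7. C7-C2, a triple bond in the alkyne, is a double bond in the product. The isopropyl group and S4 stand trans across that double bond as drawn. In the product, S4 bears its methyl group, C2 and O3. The sulfur-oxygen bond, single in the acid, is drawn double there, and S4 is drawn as a stereocentre. One set of geometries, optimised at B3LYP-D3(BJ)/def2-SVP, serves both levels; each reaction energy is taken between the separate, relaxed molecules of the two sides; the energies are electronic, in the gas phase. At B3LYP/def2-SVP this step's reaction energy is -19.8 kcal/mol; at B3LYP-D3(BJ)/def2-SVP it is -25.7 kcal/mol, a shift of -5.9 kcal/mol. Over 339 counted steps of this class, the median shift is -6.9 kcal/mol, with eight of ten between -9.5 kcal/mol and -5.3 kcal/mol; this step is among those counted and lies inside that span. As to a further step of the class, its reaction energy at B3LYP/def2-SVP less 6.9 kcal/mol stands for the one at B3LYP-D3(BJ)/def2-SVP, allowing 2.6 kcal/mol, that span's farthest reach from its median; what the margin covers is the shift's spread among the counted steps, not the error of either level. This step by the rule: -19.8 kcal/mol less 6.9 kcal/mol comes to -26.7 kcal/mol, where B3LYP-D3(BJ)/def2-SVP gives -25.7 kcal/mol; the difference, 1.0 kcal/mol, is inside the margin; without the median shift the two values lie 5.9 kcal/mol apart.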